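When people quote the barrier of this step, which number do they mean?

Let us read the drawn reaction together: `O=c1[nH]c2cc(Cl)c(-n3ccc([CH:11]=[O:8])c3)cc2c(=O)n1O.C/[CH:5]=[CH:6]\[N:1]1CCC[C@H]1[C:3](=O)[OH:10]>>C[C@H:5]([C@@H:11](c1ccn(-c2cc3c(=O)n(O)c(=O)[nH]c3cc2Cl)c1)[OH:8])/[CH:6]=[N+:1]1\CCC[C@H]1[C:3](=O)[O-:10]`. C11 is the aldehyde carbon of the substrate, double-bonded to O8 and attached to a ring that holds a nitrogen. In the propanal proline enamine, C5 carries a methyl group and is double-bonded to C6, and C6 sits on the ring nitrogen N1. Next to N1 in that ring stands the carbon that bears the acid group, with C3 as its carbon and O10 as its hydroxyl oxygen, which holds H10.

The drawing shows an addition of a proline enamine to an aldehyde. Two bonds form, C11-C5 and O8-H10, and one breaks, H10-O10. C6-C5 drops to a single bond, N1-C6 rises to a double bond, and O8-C11 drops to a single bond. The product is drawn with a positive N1 and a negative O10.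

Now your question splits in two. Which kind of energy is meant? From what zero is it counted?

Let us fix a convention: read electronic energy, gas phase, counted from the separated molecules, unless said otherwise. OrbMol v2, a neural network potential, gave the geometries and energies. The step faces a barrier that comes to 4.6 kcal/mol above the separated molecules, in electronic energy. Only one starting conformer was followed.

Now take the kind of energy. Treating low modes after Grimme places each vibration's entropy between that of a harmonic oscillator and that of a free rotor, nearer the rotor the softer the vibration, while zero-point energy and enthalpy stay harmonic. Going from electronic energy to free energy (298 K, 1 atm, low modes after Grimme) raises the barrier, counted from the separated molecules, by 15.2 kcal/mol. Most of that rise is the price of joining two freely moving molecules into one. The same saddle point now carries a barrier that comes to 19.8 kcal/mol above the separated molecules, in free energy.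

What about the zero? Two partners offer two: the separated molecules, or the pair they form. Counted from the complex of the two partners the barrier in electronic energy is 10.9 kcal/mol higher than counted from the separated molecules. That second zero gives the saddle point a barrier that comes to 15.5 kcal/mol above the complex of the two partners, in electronic energy. Its free-energy counterpart is a barrier that comes to 15.8 kcal/mol above the complex of the two partners, in free energy.

The step has a reaction energy of 2.9 kcal/mol between the minima at the two ends of the path (a count from the complex of the reactants, not from the separated molecules), in electronic energy. The potential was trained to reproduce ωB97M-V/def2-TZVPD results. The energy of the saddle point was lowered by three tenths of a kcal/mol, a correction fitted to DFT on steps of this kind.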